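What sits on the reacting atoms? In `C=C[N:6]=[N+:4]=[N-:3].COC(OC)[C:2]#[CH:5]>>C=C[n:6]1[n:4][n:3][cH:5][c:2]1C(OC)OC`, a vinyl group sits on N6 at one end of the azide, N3 stands bare at the other end, and the alkyne carries a dimethoxymethyl group on C2 and a hydrogen on C5. Two bonds form, N6-C2 and N3-C5. The drawn product holds a five-membered ring of three nitrogens and two carbons. As drawn, from left to right, this step is a 1,3-dipolar cycloaddition of an azide to an alkyne.

What could be expected before any calculation? The forecaster reasoned that the vinyl group would do little to activate the azide. The forecaster judged the dimethoxymethyl group to be neither a strong acceptor nor a donor. The forecaster argued that both partners would have to bend substantially from linearity. The orbital gap between them should be large. Bringing the dimethoxymethyl group close to the vinyl group should add a further penalty at the forming N6-C2 bond. One would expect a slow step. For the far end of the path, the forecaster expected a strongly exothermic step because two pi bonds would be traded for two sigma bonds and a new ring would be created.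

Which number is meant has to be settled next. The setting, unless another is named: electronic energy, ωB97M-V/def2-TZVP//B3LYP-D3(BJ)/def2-SVP, the gas phase, with a barrier measured from the separated molecules. How high, then, is the saddle point? The calculation arrives at a barrier of 17.3 kcal/mol in electronic energy above the separated molecules at ωB97M-V/def2-TZVP//B3LYP-D3(BJ)/def2-SVP in the gas phase. The blind forecast of 26.0 kcal/mol for the barrier in electronic energy above the separated molecules at ωB97M-V/def2-TZVP//B3LYP-D3(BJ)/def2-SVP in the gas phase was 8.7 kcal/mol too high.

What happens to that figure when vibrations enter? With zero-point energy included, the saddle point stands at a barrier of 18.0 kcal/mol in electronic energy with zero-point energy above the separated molecules at ωB97M-V/def2-TZVP//B3LYP-D3(BJ)/def2-SVP in the gas phase. Enthalpy brings a barrier of 17.6 kcal/mol in enthalpy above the separated molecules at ωB97M-V/def2-TZVP//B3LYP-D3(BJ)/def2-SVP in the gas phase. The free energy of activation is the free-energy gap between the saddle point and the species counted from, at a stated standard state. The harmonic treatment yields a barrier of 29.9 kcal/mol in free energy (harmonic, 1 atm) above the separated molecules at ωB97M-V/def2-TZVP//B3LYP-D3(BJ)/def2-SVP in the gas phase. And the low modes? Their treatment after Grimme gives a barrier of 31.0 kcal/mol in free energy (low modes after Grimme, 1 atm) above the separated molecules at ωB97M-V/def2-TZVP//B3LYP-D3(BJ)/def2-SVP in the gas phase. What does the standard state do? Moving it gives a barrier of 29.1 kcal/mol in free energy (low modes after Grimme, 1 M) above the separated molecules at ωB97M-V/def2-TZVP//B3LYP-D3(BJ)/def2-SVP in the gas phase. The harmonic counterpart comes to a barrier of 28.0 kcal/mol in free energy (harmonic, 1 M) above the separated molecules at ωB97M-V/def2-TZVP//B3LYP-D3(BJ)/def2-SVP in the gas phase.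

All of these count from the separated molecules. From where else can the count start? The two partners also form a complex, and from that minimum the calculation reaches a barrier of 21.9 kcal/mol in electronic energy above the complex of the two partners at ωB97M-V/def2-TZVP//B3LYP-D3(BJ)/def2-SVP in the gas phase. The same complex serves as zero for a barrier of 23.3 kcal/mol in free energy (low modes after Grimme, 1 atm) above the complex of the two partners at ωB97M-V/def2-TZVP//B3LYP-D3(BJ)/def2-SVP in the gas phase.

Where does the step lead? The step has a -70.7 kcal/mol reaction energy in electronic energy between the minima at the two ends of the path at ωB97M-V/def2-TZVP//B3LYP-D3(BJ)/def2-SVP in the gas phase. It also has a -75.3 kcal/mol reaction energy in electronic energy between the separate, relaxed molecules of the two sides at ωB97M-V/def2-TZVP//B3LYP-D3(BJ)/def2-SVP in the gas phase. The blind forecast of -60.0 kcal/mol for the reaction energy in electronic energy between the separate, relaxed molecules of the two sides at ωB97M-V/def2-TZVP//B3LYP-D3(BJ)/def2-SVP in the gas phase was 15.3 kcal/mol too high.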